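What sits on the reacting atoms? In the diene `COC/[CH:2]=[CH:5]/[CH:6]=[CH2:8]` the terminus C2 carries a methoxymethyl group, while the other terminus, C8, is a plain methylene end. In the dienophile `O=C[CH:1]=[CH2:9]` the aldehyde group stands on C1, and C9 is again a methylene end.

Which bonds must change to reach `COC[C@@H:2]1[CH:5]=[CH:6][CH2:8][CH2:9][C@@H:1]1C=O`? C8-C9 forms and C2-C1 forms, so a six-membered carbon ring closes. C6-C5 rises to a double bond. C8-C6 drops to a single bond, C5-C2 drops to a single bond, and C9-C1 drops to a single bond. At the saddle point the reacting atoms form a ring of six atoms, in the endo shape, with the aldehyde's carbonyl group s-cis to the reacting C9-C1 double bond.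

How high would one place the barrier from the structures alone? The forecaster reasoned that the diene has to pay a small price to reach its reactive conformation. It thought that the methoxymethyl group on the terminus would add hardly anything to the climb. The forecaster argued that the aldehyde group next to the double bond should ease the approach of the two partners. For the reaction energy, the forecaster reasoned that trading two pi bonds for two sigma bonds should release a great deal of energy, and it thought that the loss of conjugation between the aldehyde and its double bond would take something away from that release.

A convention comes before any energy: unless something else is named, an energy here is an electronic energy at ωB97M-V/def2-TZVP on geometries from B3LYP-D3(BJ)/def2-SVP in the gas phase, and a barrier is counted from the separated molecules.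

What is the height of the saddle point in that convention? The calculation finds a 15.0 kcal/mol barrier in electronic energy above the separated molecules at ωB97M-V/def2-TZVP//B3LYP-D3(BJ)/def2-SVP in the gas phase. The blind forecast of 19.5 kcal/mol for the barrier in electronic energy above the separated molecules at ωB97M-V/def2-TZVP//B3LYP-D3(BJ)/def2-SVP in the gas phase was 4.5 kcal/mol too high.

Where does the product lie? The ring closure comes with a -43.9 kcal/mol reaction energy in electronic energy between the separate, relaxed molecules of the two sides at ωB97M-V/def2-TZVP//B3LYP-D3(BJ)/def2-SVP in the gas phase. On this quantity, the blind forecast of -37.0 kcal/mol for the reaction energy in electronic energy between the separate, relaxed molecules of the two sides at ωB97M-V/def2-TZVP//B3LYP-D3(BJ)/def2-SVP in the gas phase was 6.9 kcal/mol too high.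

What happens as the kind of energy is changed? Zero-point energy is the vibrational energy that a molecule keeps even in its lowest vibrational state. With it included, the same saddle point has a 17.4 kcal/mol barrier in electronic energy with zero-point energy above the separated molecules at ωB97M-V/def2-TZVP//B3LYP-D3(BJ)/def2-SVP in the gas phase. The next kind is a 16.4 kcal/mol barrier in enthalpy above the separated molecules at ωB97M-V/def2-TZVP//B3LYP-D3(BJ)/def2-SVP in the gas phase. Then comes a 30.7 kcal/mol barrier in free energy (harmonic, 1 atm) above the separated molecules at ωB97M-V/def2-TZVP//B3LYP-D3(BJ)/def2-SVP in the gas phase. With the other treatment of the low modes it is a 31.2 kcal/mol barrier in free energy (low modes after Grimme, 1 atm) above the separated molecules at ωB97M-V/def2-TZVP//B3LYP-D3(BJ)/def2-SVP in the gas phase. In the other standard state, the harmonic value is a 28.8 kcal/mol barrier in free energy (harmonic, 1 M) above the separated molecules at ωB97M-V/def2-TZVP//B3LYP-D3(BJ)/def2-SVP in the gas phase.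

What do other levels give on the same geometries? Side by side, with the saddle point and the minima on both sides kept as optimised at B3LYP-D3(BJ)/def2-SVP, the barrier in electronic energy above the separated molecules in the gas phase comes to 7.7 kcal/mol at B3LYP-D3(BJ)/def2-SVP, 17.7 kcal/mol at B3LYP/6-31G(d), 12.1 kcal/mol at M06-2X/6-311+G(d,p), 6.1 kcal/mol at PBE0-D3(BJ)/def2-SVP and 15.0 kcal/mol at ωB97M-V/def2-TZVP. Against the geometry's own level, going from B3LYP-D3(BJ)/def2-SVP to B3LYP/6-31G(d)//B3LYP-D3(BJ)/def2-SVP, in electronic energy in the gas phase, raises the barrier, counted from the separated molecules, by 10.1 kcal/mol. For the second one, going from B3LYP-D3(BJ)/def2-SVP to M06-2X/6-311+G(d,p)//B3LYP-D3(BJ)/def2-SVP, in electronic energy in the gas phase, raises the barrier, counted from the separated molecules, by 4.4 kcal/mol. Finally, going from B3LYP-D3(BJ)/def2-SVP to PBE0-D3(BJ)/def2-SVP//B3LYP-D3(BJ)/def2-SVP, in electronic energy in the gas phase, lowers the barrier, counted from the separated molecules, by 1.6 kcal/mol.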